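`C[N:2]1C(N)(N)N[CH:1]=[CH:8]1`

The bonds to look at are N2-C1 and C8-C1 in `C[N:2]1C(N)(N)N[CH:1]=[CH:8]1>>C[N@+:2]12C(N)(N)N[C@H:1]1[CH-:8]2`. The bonds that change in this step: a carbon-nitrogen bond forms and a carbon-carbon double bond becomes a single bond; the members of its class, steps that start from one molecule, drawn from a public data set and recomputed here, share this pattern. The class takes in which changing bonds share an atom and leaves out all else in a structure; in size the members go up to 10 non-hydrogen atoms.

The reactant is one neutral molecule built on a five-membered ring with two nitrogens in it, and with a carbon-carbon double bond opposite the carbon that lies between those nitrogens. That ring carbon carries two amino groups. N2 is one of the two ring nitrogens and bears a methyl group; the other ring nitrogen bears a hydrogen. C8 is the alkene carbon bonded to N2, C1 is the alkene carbon bonded to the other ring nitrogen, and each of them bears one hydrogen. N2 and C1 start out unbonded, with C8 between them on the short way round the ring. The new bond N2-C1 forms across the ring, and C8-C1 drops to a single bond. The product has a three-membered ring and a four-membered ring that share one bond. N2 now bears a formal positive charge, C1 is a saturated carbon, and C8 bears a formal negative charge.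

The two barriers told here count from the minimum at the reactant end of the path; in this class one molecule passes through the saddle point; all at B3LYP-D3(BJ)/def2-SVP in the gas phase, the geometries and harmonic frequencies too. The zero-point energy is the vibrational energy left at absolute zero; the saddle point's share less the starting point's is added to the electronic barrier. With zero-point energy the barrier of this step reads 89.4 kcal/mol, in electronic energy 91.5 kcal/mol: they differ by the correction, -2.1 kcal/mol. 77 steps of the class are counted: their median correction is -2.0 kcal/mol, and four of five run from -2.7 kcal/mol to -1.3 kcal/mol; this step's correction lies inside that range. A margin of 0.7 kcal/mol around the electronic barrier less 2.0 kcal/mol took in at least four in five of these steps: keep it for a further step. The rule's answer for this step is 89.5 kcal/mol, the calculated barrier 89.4 kcal/mol; they part by 0.1 kcal/mol: inside the margin.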